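`C[C:5](=[O:3])[C:10](C1OCCO1)=[C:2]=[O:7].CO[C:6]#[CH:1]>>CO[c:6]1[o:3][c:5](C)[c:10](C2OCCO2)[c:2](=[O:7])[cH:1]1`

`C[C:5](=[O:3])[C:10](C1OCCO1)=[C:2]=[O:7].C[C:6]#[CH:1]>>C[c:5]1[o:3][c:6](C)[cH:1][c:2](=[O:7])[c:10]1C1OCCO1`

As drawn, from left to right, either reaction is a [4+2] cycloaddition of an alpha-oxoketene with an alkyne to a 4H-pyran-4-one.

Same in both reactions: the alpha-oxoketene. Its ketene carbon is C2, double-bonded to O7 and to C10. C10 also bears the ketone carbon C5, which is double-bonded to O3 and carries a methyl group of its own. The third substituent on C10 is a saturated ring, joined through one of its carbons. That ring has five members, two of them oxygens, and none of its bonds is involved in the reaction. The other partner is a terminal alkyne each time: C1 carries a hydrogen and is triple-bonded to C6.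

In the methoxy member and the methyl member alike, two bonds form: O3-C6 and C2-C1. Neither reaction breaks a bond outright. O3-C5 drops to a single bond, C10-C2 drops to a single bond, C5-C10 rises to a double bond, and C6-C1 drops to a double bond.

The one changed group sits on C6. The methoxy member has a methoxy group there, bound through its oxygen; the methyl member has a methyl group. C6 gains the new bond to O3, so the changed group stands directly on a reacting atom.

Each product has a six-membered ring with one oxygen in it. Going round from that oxygen: O3, C5 with its methyl group, C10 with the saturated ring, C2 with O7 as a carbonyl, C1 with its hydrogen, and C6 with the changed group.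

Electronic energy and the gas phase hold for every barrier here; no structure is optimised anew for either level: the geometries are those of B3LYP-D3(BJ)/def2-SVP; for either member a barrier is the height above the separated molecules; a gap is called only where it is larger than 1.0 kcal/mol.

The methoxy member's barrier stands at 12.0 kcal/mol and the methyl member's at 21.6 kcal/mol at M06-2X/def2-TZVP: the methoxy member has the lower one, by 9.6 kcal/mol.

For the methoxy member the barrier at ωB97M-V/def2-TZVP is 12.1 kcal/mol, for the methyl member it is 21.3 kcal/mol; between the two lies a gap of 9.2 kcal/mol, the methoxy member being the lower.

The change from M06-2X/def2-TZVP to ωB97M-V/def2-TZVP moves the methoxy member's barrier by +0.1 kcal/mol and the methyl member's by -0.3 kcal/mol; the gap between the two, counted as the methyl member's barrier less the methoxy member's, changes from +9.6 kcal/mol to +9.2 kcal/mol, by 0.4 kcal/mol.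

Among 333 counted pairs that 229 reactions of the class form, a barrier's move has a median size of 0.9 kcal/mol, a gap's move one of 0.3 kcal/mol, and eight of ten gaps move by no more than 0.5 kcal/mol; 231 of the pairs have a gap that is called at M06-2X/def2-TZVP: at ωB97M-V/def2-TZVP the order is kept in 212 of these, turned round in none and too close to call in 19; this pair is one of those counted.

For a further pair of this class, carry the gap over from M06-2X/def2-TZVP to ωB97M-V/def2-TZVP unchanged and allow 0.5 kcal/mol, which covers eight cases of ten; against a gap's 0.3 kcal/mol, a barrier's own median move is 0.9 kcal/mol: twice as much or more; how true either level is lies outside these numbers.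

This pair's own move of the gap, 0.4 kcal/mol, lies within the 0.5 kcal/mol of eight in ten; the methoxy member has the lower barrier at M06-2X/def2-TZVP and at ωB97M-V/def2-TZVP alike: the order holds.

How often such an estimate holds was counted on some computed cases of the class; for further cases it may hold less often.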